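Start with the drawing, because everything you need for the opening moves is in it: `[N-:6]=[N+:1]=[O:7].C=CC[CH:3]=[CH2:2]>>C=CC[C@@H:3]1[N:6]=[N:1][O:7][CH2:2]1`. What sits on the reacting atoms? On the left you have a chain of three atoms, N6, N1 and O7. N1 stands in the middle and carries the positive formal charge, N6 at one end carries the negative one, and O7 stands at the other end. Neither end bears a substituent. The second molecule is a chain of five carbons with a double bond at each end, and only the double bond between C2 and C3 carries labels. C2 is a methylene end, with two hydrogens and no further group. C3 has one hydrogen and a methylene group, and that methylene leads on to the second double bond.

The step drawn here, read from left to right, is a 1,3-dipolar cycloaddition of nitrous oxide to an alkene.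

Now read the labels across the arrow. Which atoms meet which? Two bonds form: O7-C2 joins the oxygen end to the methylene end, and N6-C3 joins the negative nitrogen end to the substituted carbon. C2-C3 drops to a single bond, and O7-N1 drops to a single bond too. The drawn product holds a ring of five atoms, and the side chain with its double bond stays on C3.

Let us walk along the path. The path runs in one stage. What follows is electronic energy at B3LYP-D3(BJ)/def2-SVP in the gas phase, with each barrier counted from the complex of the two partners, wherever nothing else is named. The bond orders are of Wiberg's kind, in the IAO basis. Keep your eye on the pairs O7 and C2, N6 and C3. Once 25% of the stretch of the path in which the bonds change lies behind, the electronic energy at B3LYP-D3(BJ)/def2-SVP in the gas phase has come to 22.7 kcal/mol above the complex of the two partners; O7-C2 measures 2.26 Å (bond order 0.16), N6-C3 measures 2.22 Å (0.19).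

Where does the transition state lie on that stretch? The transition state lies at 47% of the stretch of the path in which the bonds change. And how far have the two forming bonds come there? Early or late is judged here by the bond orders: on average the two forming bonds have come 41% of their way at the transition state (early under 40%, late over 60%), which makes it central; the place on the way, in per cent of the stretch, is a second measure. How high is this saddle point? The calculation gives a 26.9 kcal/mol barrier at B3LYP-D3(BJ)/def2-SVP in the gas phase, in electronic energy, above the complex of the two partners. Right beside it stands a 31.0 kcal/mol barrier at ωB97M-V/def2-TZVP//B3LYP-D3(BJ)/def2-SVP in the gas phase, in electronic energy, above the complex of the two partners.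

Go on now along the path and look again at O7-C2 and N6-C3. Once 99% of the stretch of the path in which the bonds change lies behind, the electronic energy at B3LYP-D3(BJ)/def2-SVP in the gas phase has come to 0.4 kcal/mol below the complex of the two partners; O7-C2 measures 1.53 Å (bond order 0.88), N6-C3 measures 1.55 Å (0.93). At 99% of that stretch the path is not yet at its end: the energy there lies 4.1 kcal/mol above the minimum at the product end of the path. The calculation puts the whole step at a -4.5 kcal/mol reaction energy at B3LYP-D3(BJ)/def2-SVP in the gas phase, in electronic energy, between the minima at the two ends of the path.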